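In `C1C[N+:3]([O-:2])=[CH:9]C1.C/[CH:8]=[N:4]/C>>C[C@@H:8]1[C@@H:9]2CCC[N:3]2[O:2][N:4]1C`, the nitrone carries O2 on the ring nitrogen N3, and N3 is double-bonded to C9; C9 bears one hydrogen and a ring methylene group, and N3 bears a second ring methylene group, all within a five-membered ring. N3 carries the positive formal charge and O2 the negative one. The imine has a methyl group and a hydrogen on C8, and a methyl group on N4, with C8 and N4 joined by a double bond. As drawn, from left to right, this step is a 1,3-dipolar cycloaddition of a nitrone to an imine. This way round is one of two ways in which these two partners could add; calculation alone does not settle which way such partners take in an experiment. Two bonds form in the same step: C9-C8 joins the ring carbon of the nitrone to the imine carbon, and O2-N4 joins the nitrone oxygen to the imine nitrogen. C9-N3 drops to a single bond, and C8-N4 drops to a single bond. The transition state is endo. The product contains a new five-membered ring of C8, C9, N3, O2 and N4, fused to the original ring along C9-N3. Its O2 is bonded to both nitrogens, N3 and O2 carry no formal charge, and C8 and C9 are drawn as defined stereocentres, each with one hydrogen. Barriers from the separated molecules, in electronic energy, in the gas phase, on geometries optimised at B3LYP-D3(BJ)/def2-SVP. 19.8 kcal/mol at B3LYP-D3(BJ)/def2-SVP, 26.1 kcal/mol at ωB97M-V/def2-TZVP: this step's barrier moves by +6.3 kcal/mol between the two. The median move among 65 steps of its class computed alike is +3.3 kcal/mol; the middle eight tenths reach from +2.1 kcal/mol to +4.5 kcal/mol: this step lies over the upper end of that span. What carries over to a next step computed alike is the barrier at B3LYP-D3(BJ)/def2-SVP plus the class's median, with an allowance of 1.2 kcal/mol, as an estimate of the barrier at ωB97M-V/def2-TZVP: the sum lay that near in eight of ten or more of the steps counted. Left as it stands, this step's 19.8 kcal/mol at B3LYP-D3(BJ)/def2-SVP lies 6.3 kcal/mol from its barrier at ωB97M-V/def2-TZVP; the sum with the median, 23.1 kcal/mol, is 3.0 kcal/mol off, outside the allowance. The 65 steps counted do not include this step.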